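Let us open with the frontier orbitals of the two molecules in this step: `C=C[C:5]#[N+:2][O-:1].CO[C@H](C)[CH:4]=[O:7]>>C=C[C:5]1=[N:2][O:1][C@H:4]([C@@H](C)OC)[O:7]1`. Partner A is `C=C[C:5]#[N+:2][O-:1]`, which bears O1, N2 and C5, and partner B is `CO[C@H](C)[CH:4]=[O:7]`, which bears C4 and O7. What does each one bring? Partner A brings the HOMO of partner A at -6.8 eV at B3LYP-D3(BJ)/def2-SVP and the LUMO of partner A at -1.6 eV at B3LYP-D3(BJ)/def2-SVP. Partner B brings the HOMO of partner B at -6.8 eV at B3LYP-D3(BJ)/def2-SVP and the LUMO of partner B at -1.0 eV at B3LYP-D3(BJ)/def2-SVP. Which pairing of filled and empty orbital has the narrower gap? The gap from the HOMO of partner B to the LUMO of partner A at B3LYP-D3(BJ)/def2-SVP, 5.3 eV, is smaller than the gap from the HOMO of partner A to the LUMO of partner B at B3LYP-D3(BJ)/def2-SVP, 5.7 eV.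

The step drawn here, read from left to right, is a 1,3-dipolar cycloaddition of a nitrile oxide to a carbonyl group.

Now read the drawing with me. In partner A, C5 carries the vinyl group and is triple-bonded to N2, and N2 is joined to O1. N2 bears a positive formal charge and O1 a negative one. In partner B, C4 is the aldehyde carbon, double-bonded to O7, and the carbon next to it carries a methoxy group and a methyl group. Which bonds have to form? C5-O7 and O1-C4 are the two new bonds, and they close a five-membered ring of C5, N2, O1, C4 and O7. C5-N2 drops to a double bond, and O7-C4 drops to a single bond.

How close are the atoms at the saddle point? The optimised structure has 1.99 Å for C5-O7 and 2.10 Å for O1-C4 at the transition state. Bond orders are Wiberg bond orders in the IAO basis and charges are IAO charges, at B3LYP-D3(BJ)/def2-SVP. For the new bonds you find C5-O7 with a bond order of 0.30 at the transition state and O1-C4 with a bond order of 0.31. Is one of them further along? O1-C4 and C5-O7 are about equally far along at the transition state, and the two forming bonds have made 30% of their change in bond order on average at the transition state. And the bonds already present? The calculation has C5-N2 with a bond order of 2.09, O7-C4 with a bond order of 1.56 and N2-O1 with a bond order of 1.32. Where does this point lie on the path? The transition state is early, and the path runs in one stage.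

Which partner gives electrons? Partner A has given up 0.08 e of charge at the transition state, and partner B has taken up 0.08 e of charge at the transition state.

What does it cost to bend each partner into shape? Unless something else is named, an energy here is an electronic energy with zero-point energy at ωB97M-V/def2-TZVP on geometries from B3LYP-D3(BJ)/def2-SVP in the gas phase, and a barrier is counted from the separated molecules. Partner A needs 23.5 kcal/mol of electronic energy to distort partner A into its transition-state shape at B3LYP-D3(BJ)/def2-SVP in the gas phase. Partner B needs 5.9 kcal/mol of electronic energy to distort partner B into its transition-state shape at B3LYP-D3(BJ)/def2-SVP in the gas phase. Against that cost stands an electronic interaction energy of -22.3 kcal/mol between the two distorted partners at the transition state at B3LYP-D3(BJ)/def2-SVP in the gas phase.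

How high is the barrier? The calculation gives a barrier in electronic energy with zero-point energy above the separated molecules at ωB97M-V/def2-TZVP//B3LYP-D3(BJ)/def2-SVP in the gas phase that comes to 10.7 kcal/mol. And where does the step end? It closes with a reaction energy of -38.7 kcal/mol in electronic energy with zero-point energy between the separate, relaxed molecules of the two sides at ωB97M-V/def2-TZVP//B3LYP-D3(BJ)/def2-SVP in the gas phase.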